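Bonds first, then the metal. `Cc1c([C:2](C)=[O:6])cnc2c(C(=O)Nc3ccccc3)cnn12.[RuH2:3]<-1<-2(<-[C-]#[O+])<-[P](C(C)C)(CC[NH:4]2CC[P]1(C(C)C)C(C)C)C(C)C>>Cc1c([C@@H:2](C)[O-:6])cnc2c(C(=O)Nc3ccccc3)cnn12.[RuH+:3]<-1<-2(<-[NH:4](CC[P]1(C(C)C)C(C)C)CC[P]2(C(C)C)C(C)C)<-[C-]#[O+]`. In the drawing C2-H3 forms while Ru3-H3 breaks. Arrows in the drawing mark ligands that give both electrons of the bond. At the start Ru3 carries carbon monoxide and an amine pincer with two diisopropylphosphino arms. Another hydride stays on Ru3 throughout. At the start the two molecules form a single complex. The change drawn is a hydride transfer from ruthenium to a carbonyl carbon, which gives an ion pair. I look at the acceptor: C2 carries a methyl group and O6, and it sits on a fused ring system with nitrogens in both rings. This is one step of the cycle, from a complex taken as formed. I keep my attention on Ru3, N4 and that ketone. The source of the energies and structures is the neural network potential OrbMol v2. I read the forecast next.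

The forecaster was given the structures, the type of step, the method and a remark on the start, but no number. The forecaster reasoned that the hydrides opposite each other on Ru3 pushed hard on one another, which left H3 strongly hydridic and the Ru3-H3 bond weak. It judged that carbon monoxide trimmed this only somewhat, while the phosphine arms and the amine kept the metal a good donor. It took C2 for a better acceptor than an ordinary aryl ketone, as the electron-poor fused ring also eased the growing alkoxide. It expected H4 to hydrogen-bond to O6, polarise the carbonyl and then hold the alkoxide near, which made an ion pair affordable in the gas phase. It reasoned that the isopropyl groups cost little in an outer-sphere attack. It judged the barrier low and the step mildly uphill, as the close contact, the hydrogen bond and the open site on the cationic metal paid for most of the charge separation. It placed the saddle point early to central, with Ru3-H3 stretched only a little and C2-H3 still long.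

OrbMol v2 imitates ωB97M-V/def2-TZVPD; a small network taught at this level on like steps corrected its electronic energies. I take the energies first. Values are gas-phase electronic energy, counted from the first minimum. The path passes through a saddle point 9.8 kcal/mol above the start. One conformer and arrangement of the partners was followed, and a lower one may exist. For the barrier the guess came to 9.0 kcal/mol, 0.8 kcal/mol too low. The electronic energies include no zero-point energy, while a hydrogen moves in this step. The step ends 4.2 kcal/mol above its start. For the end minus the start the forecast was 3.0 kcal/mol, 1.2 kcal/mol too low.

Now I turn to the geometry. At the transition state Ru3-H3 is 1.79 Å. The guess for Ru3-H3 at the transition state, 1.83 Å, proved 0.04 Å too long. At the saddle point C2-H3 comes to 1.67 Å. The guess of 1.62 Å for C2-H3 at the saddle ended up 0.05 Å too short. At the saddle point the angle Ru3-H3-C2 comes to 145°. I check the amine side. At the saddle point O6···H4 stands at 1.93 Å, and the angle N4-H4-O6 measures 152° at the saddle. N4-H4 reads 1.03 Å at the saddle point. At the transition state Ru3-N4 stands at 2.18 Å. O6-C2 is 1.25 Å at the saddle point. I finish at the far end of the step. At the end H3 still bridges to Ru3, though the drawing shows no bond. H4 stays on N4, and at the end it holds O6 in an ion pair, and its own move was not followed. Bond lengths at the start and the end are left out, as too few were checked.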